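The bonds to be made and broken are read from the labelled reaction `[H]/N=[CH:8]/C.O/[N:5]=[CH:7]/O>>[H]/N=[C:8](/C)[N:5](O)[CH2:7]O`. What changes in this step is this: a carbon-hydrogen bond forms, a carbon-nitrogen bond forms, a carbon-hydrogen bond breaks and a carbon-nitrogen double bond becomes a single bond; the class of this step holds steps that start from two molecules, taken from a public data set and computed anew, that share one pattern of such changes with it. The class takes in which changing bonds share an atom and leaves out all else in a structure; in size the members go up to 9 non-hydrogen atoms.

The imine `[H]/N=[CH:8]/C` carries its carbon-nitrogen double bond at C8, and C8 also bears a methyl group and the hydrogen H8; the imine nitrogen bears one hydrogen. The other molecule, `O/[N:5]=[CH:7]/O`, has a double bond between C7 and N5. In it, N5 bears a hydroxyl group, and C7 bears a hydroxyl group and one hydrogen. The imine brings three non-hydrogen atoms and the other molecule brings four, and neither reactant holds a ring. C8-H8 breaks and H8-C7 forms, which places the former H8 on C7. C8-N5 forms and joins the two molecules into one. C7-N5 drops to a single bond, and each of its two atoms gains one new bond: H8 at C7, C8 at N5. At the saddle point the reacting atoms form a ring of four atoms, in the order H8, C8, N5, C7. In the product `[H]/N=[C:8](/C)[N:5](O)[CH2:7]O`, C8 bears N5 in place of H8, N5 bears C8, C7 and its hydroxyl group through single bonds, and C7 bears two hydrogens, its hydroxyl group and N5.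

Measured from the separated molecules, the two barriers share one level, B3LYP-D3(BJ)/def2-SVP, which also gave geometries and harmonic frequencies; each gas counts as ideal, 1 atm, 298.15 K; in this class two molecules meet at the saddle point. Zero-point energy, thermal enthalpy and entropy all change on the way up; the first two changes, and minus the temperature times the third, make the electronic barrier a free energy of activation. A correction of +10.3 kcal/mol leads from this step's barrier of 70.3 kcal/mol in electronic energy to 80.6 kcal/mol in free energy. The entropy term alone comes to +12.8 kcal/mol: at the saddle point two molecules move as one unit, and free motion has turned into vibration. The class is counted over 31 steps: their median correction is +11.3 kcal/mol, and four in five of them fall between +10.3 kcal/mol and +13.1 kcal/mol; the step told here lies at the lower end of that range. Adding 11.3 kcal/mol to the electronic barrier of each of these steps gave the one in free energy to within 1.8 kcal/mol in at least four cases in five: the margin to keep. This step's own sum, 81.6 kcal/mol, misses the computed 80.6 kcal/mol by 1.0 kcal/mol: inside the margin.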